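`O=[C:9]([CH:4]=[N+:6]=[N-:3])[CH2:7]Cc1ccccc1Cl`

Which bonds have to be made and broken at C4, C7 and C9 to get from one side to the other of `O=[C:9]([CH:4]=[N+:6]=[N-:3])[CH2:7]Cc1ccccc1Cl>>[N:3]#[N:6].O=[C:9]=[CH:4][CH2:7]Cc1ccccc1Cl`?

The step drawn here, read from left to right, is a Wolff rearrangement.

C7-C4 forms, C7-C9 breaks and C4-N6 breaks: one new bond between carbons, and two bonds lost. Start on the left, with the single molecule `[N-:3]=[N+:6]=[CH:4][C:9](=O)[CH2:7]Cc1ccccc1Cl`, a diazo ketone. C9 is the carbonyl carbon, double-bonded to oxygen and single-bonded to both C4 and C7. C4 carries one hydrogen and a double bond to N6, and N6 has a double bond to N3; N6 bears the formal positive charge and N3 the formal negative one. C7 is a methylene carbon with two hydrogens; its other neighbour is a further methylene carbon, which bears a benzene ring with a chlorine on the ring carbon next to the chain. On the right stand two neutral molecules. `[N:3]#[N:6]` is dinitrogen, made of N3 and N6: N6-N3, a double bond on the left, is a triple bond here. `O=[C:9]=[CH:4][CH2:7]Cc1ccccc1Cl` is a ketene: C7 passes from C9 to C4, and C9-C4 rises to a double bond, leaving C9 with two double bonds, one to oxygen and one to C4.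

Only the level of the energy changes: the geometries are those of B3LYP-D3(BJ)/def2-SVP; the comparison is of electronic energies in the gas phase; each reaction energy is taken between the separate, relaxed molecules of the two sides. The reaction energy of this step is -20.6 kcal/mol at B3LYP-D3(BJ)/def2-SVP, -31.6 kcal/mol at ωB97M-V/def2-TZVP; the shift is -11.0 kcal/mol. Among the 110 steps counted for this class, shifts run from -12.1 kcal/mol to -10.9 kcal/mol in eight cases of ten, with a median of -11.2 kcal/mol; this step is among those counted and lies inside that span. As to a further step of the class, the class's rule gives its reaction energy at ωB97M-V/def2-TZVP as the one at B3LYP-D3(BJ)/def2-SVP less 11.2 kcal/mol, allowing 0.9 kcal/mol, as far as that span reaches from the median; such a margin covers the move from one level to the other and says nothing of the error left at the second. On this step: -20.6 kcal/mol less 11.2 kcal/mol gives -31.8 kcal/mol; the value computed at ωB97M-V/def2-TZVP is -31.6 kcal/mol; 0.2 kcal/mol apart, inside the margin.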